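How high is the barrier of the step below, and what does the quoted number depend on?

In `C[c:5]1nc[cH:8][n:4][n:7]1.CC(C)[C:9]#[CH:2]>>CC(C)[c:9]1[cH:8]cn[c:5](C)[cH:2]1.[N:4]#[N:7]`, two bonds form, C5-C2 and C8-C9, and two break, C5-N7 and N4-C8. The six-membered ring of `C[c:5]1nc[cH:8][n:4][n:7]1` gives up N4 and N7, which leave as `N#N`, and takes up C2 and C9 of `[CH:2]#[C:9]C(C)C`. C5 carries the methyl group and C9 the isopropyl group, and both atoms stand in the new six-membered ring of `Cc1cc(C(C)C)ccn1`. How high does the saddle point lie on this path? Which kind of energy is being quoted, and from which starting point is it counted?

The step drawn here, read from left to right, is a Diels-Alder reaction of a triazine or pyridazine with an alkyne in which dinitrogen leaves in the same kinetic step. From the saddle point the path followed at this level leads down to the aromatic ring and dinitrogen and passes the bicyclic adduct's geometry without stopping at a minimum.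

For the answer, energies are given in electronic energy at ωB97M-V/def2-TZVP//B3LYP-D3(BJ)/def2-SVP in the gas phase and a barrier is counted from the separated molecules, unless something else is named. On this convention the calculation finds a 23.2 kcal/mol barrier at ωB97M-V/def2-TZVP//B3LYP-D3(BJ)/def2-SVP in the gas phase, in electronic energy, above the separated molecules.

Now the kind of energy, starting from this bare electronic energy. Zero-point energy is the vibrational energy that a molecule keeps even in its lowest vibrational state. With that term included, the saddle point stands at a 24.3 kcal/mol barrier at ωB97M-V/def2-TZVP//B3LYP-D3(BJ)/def2-SVP in the gas phase, in electronic energy with zero-point energy, above the separated molecules. For the same correction on the geometry's own energies, the barrier, counted from the separated molecules, rises by 1.1 kcal/mol when electronic energy with zero-point energy takes the place of electronic energy at B3LYP-D3(BJ)/def2-SVP in the gas phase. Enthalpy is the next kind, and it brings a 23.5 kcal/mol barrier at ωB97M-V/def2-TZVP//B3LYP-D3(BJ)/def2-SVP in the gas phase, in enthalpy, above the separated molecules. Free energy follows, with a 37.9 kcal/mol barrier at ωB97M-V/def2-TZVP//B3LYP-D3(BJ)/def2-SVP in the gas phase, in free energy (harmonic, 1 atm), above the separated molecules. The treatment of the low modes is a further choice, and it leads to a 38.1 kcal/mol barrier at ωB97M-V/def2-TZVP//B3LYP-D3(BJ)/def2-SVP in the gas phase, in free energy (low modes after Grimme, 1 atm), above the separated molecules. The standard state is the last choice, and the harmonic treatment then gives a 36.0 kcal/mol barrier at ωB97M-V/def2-TZVP//B3LYP-D3(BJ)/def2-SVP in the gas phase, in free energy (harmonic, 1 M), above the separated molecules. With the low modes treated on that same standard state, the figure is a 36.3 kcal/mol barrier at ωB97M-V/def2-TZVP//B3LYP-D3(BJ)/def2-SVP in the gas phase, in free energy (low modes after Grimme, 1 M), above the separated molecules.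

Next comes the starting point of the count. A count from a second zero brings a 28.7 kcal/mol barrier at ωB97M-V/def2-TZVP//B3LYP-D3(BJ)/def2-SVP in the gas phase, in electronic energy, above the complex of the two partners. The free energy on this zero comes out as a 32.3 kcal/mol barrier at ωB97M-V/def2-TZVP//B3LYP-D3(BJ)/def2-SVP in the gas phase, in free energy (harmonic, 1 M), above the complex of the two partners. For the distance between the two zeros, counted from the complex of the two partners the barrier in electronic energy at B3LYP-D3(BJ)/def2-SVP in the gas phase is 7.6 kcal/mol higher than counted from the separated molecules. One caution: in a basis of this size each partner borrows the other's basis functions once the two are close, which lowers the complex and the transition state by a few kcal/mol against the separated molecules (basis-set superposition).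

Where does the step lead? The step has a reaction energy of -95.7 kcal/mol at ωB97M-V/def2-TZVP//B3LYP-D3(BJ)/def2-SVP in the gas phase, in electronic energy, between the minima at the two ends of the path. The path also shows a reaction energy of -92.6 kcal/mol at B3LYP-D3(BJ)/def2-SVP in the gas phase, in electronic energy, between the minima at the two ends of the path.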